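In `N#C[C:4]#[N+:6][CH-:8][C:9]1=[C:5]([CH3:10])CCCC1>>N#C/[CH:4]=[N:6]/[CH:8]=[C:9]1/CCCC[C:5]1=[CH2:10]`, H10-C4 has to form and H10-C10 has to break: H10 leaves the methyl carbon C10 and ends on C4, the carbon that carries the cyano group. The rest of the change can be read along the chain. C10-C5 rises to a double bond, C9-C8 rises to a double bond, C5-C9 drops to a single bond, and C4-N6 drops from a triple to a double bond.

The second reaction is `c1coc([C:4]#[N+:6][CH-:8][C:9]2=[C:5]([CH3:10])CCCC2)c1>>c1coc(/[CH:4]=[N:6]/[CH:8]=[C:9]2/CCCC[C:5]2=[CH2:10])c1`. One thing differs: a 2-furyl group stands on C4 in place of the cyano group, and the rest of the molecule is drawn alike. The group sits directly on C4, an atom that gains a bond in this step.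

A sceptic wants three things settled. Does this exchange touch the barrier at all? How far has H10-C4, the bond at the atom bearing the group, come at the transition state? And how far has H10-C10 gone there?

The barrier needs a stated convention before any value can mean anything: here the level is ωB97M-V/def2-TZVP//B3LYP-D3(BJ)/def2-SVP in the gas phase, energies are told in electronic energy and a barrier is measured from the reactant at its lowest located minimum, save where something else is named. In the calculation, from the cyano member to the 2-furyl member the barrier in electronic energy above the reactant at its lowest located minimum at ωB97M-V/def2-TZVP//B3LYP-D3(BJ)/def2-SVP in the gas phase goes down by 1.9 kcal/mol, from 18.4 kcal/mol to 16.5 kcal/mol.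

That number leaves the saddle point itself unseen. What has to be known next is how each bond stands there, and that needs a measure: bond orders are Wiberg bond orders in the IAO basis, at B3LYP-D3(BJ)/def2-SVP. Begin with the cyano member, and set H10-C4 beside H10-C10. At the transition state of the cyano member, H10-C10 and H10-C4 are about equally far along. Now put the question to the member with the new group on C4. At the transition state of the 2-furyl member, H10-C10 and H10-C4 are about equally far along.

Where on the path does each saddle point lie? The transition state is central in both members. Do the shares of bond change tell the members apart, bond by bond? The two members are about the same in the mean share of their change in bond order that the two forming and breaking bonds have made, the share of its change in bond order that H10-C4 has made, the share of its change in bond order that H10-C10 has made and the synchronicity, all at the transition state.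

Where does each step end? Computed from end to end, the reaction energy in electronic energy between the reactant and the product, each at its lowest located minimum at ωB97M-V/def2-TZVP//B3LYP-D3(BJ)/def2-SVP in the gas phase for the cyano member, -21.9 kcal/mol, is higher than that for the 2-furyl member, -24.0 kcal/mol.

One doubt remains: what do the two barriers look like with the method that produced the geometries? There, the barrier in electronic energy above the reactant at its lowest located minimum at B3LYP-D3(BJ)/def2-SVP in the gas phase for the 2-furyl member, 13.3 kcal/mol, is lower than that for the cyano member, 15.6 kcal/mol.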